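In `C=[C:5](O)[N:1](C)N[CH:8]=[O:9]>>C=[C:5](O)[O:9][CH:8]1N[N:1]1C`, C5 bears a hydroxyl group and a doubly bonded methylene end, N1 bears a methyl group, and C8 and O9 make up a formyl group. This step is classed by the bonds that change in it: a carbon-nitrogen bond forms, a carbon-oxygen bond forms, a carbon-nitrogen bond breaks and a carbon-oxygen double bond becomes a single bond; the other members are steps that start from one molecule, taken from two public data sets and computed anew, that share this pattern. Membership goes by the changing bonds and by which of them share an atom, not by what else the molecule bears; the largest member has 9 non-hydrogen atoms. The reactant `C=[C:5](O)[N:1](C)N[CH:8]=[O:9]` is an open chain in which N1 is bonded to C5 and to a second nitrogen that carries one hydrogen. This second nitrogen holds the formyl group through C8, and C8 has one hydrogen and a double bond to O9. N1 and C8 stand one atom apart, with the second nitrogen between them. Two bonds form and one breaks: N1-C5 breaks, N1-C8 forms and C5-O9 forms, while C8-O9 drops to a single bond. At the saddle point, N1, C5, O9 and C8 make up a ring of four atoms. The product `C=[C:5](O)[O:9][CH:8]1N[N:1]1C` contains a three-membered ring of C8, N1 and the second nitrogen. In it, O9 is an ether oxygen that links C8 to C5, C5 bears O9 in place of N1, and C8 bears N1 and O9 beside its hydrogen and the second nitrogen. One level throughout, B3LYP-D3(BJ)/def2-SVP, gas phase, geometries and harmonic frequencies included; in this class one molecule passes through the saddle point; each barrier is taken from the minimum at the reactant end of the path. The zero-point energy is the vibrational energy left at absolute zero; the saddle point's share less the starting point's is added to the electronic barrier. This step's barrier is 91.3 kcal/mol in electronic energy and 88.7 kcal/mol with zero-point energy: a correction of -2.6 kcal/mol. Counted over 104 of the class's steps, the correction has a median of -1.8 kcal/mol; the middle four fifths reach from -3.2 kcal/mol to -0.8 kcal/mol; the step told here lies inside that range. The rule to carry over: electronic barrier less 1.8 kcal/mol gives the barrier with zero-point energy, within 1.4 kcal/mol for at least four in five counted steps. Applied here the rule yields 89.5 kcal/mol, the calculation 88.7 kcal/mol; that leaves 0.8 kcal/mol, which is inside the margin.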